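`C[N:7]1[C:2](=[O:8])[C:3](=O)[CH:5]=[C:9]1C1CCC1`

Which bonds change in this step, and how high is its barrier?

Let us begin with the groups on the drawing, where a methyl group sits on N7, a cyclobutyl group on C9 and a hydrogen on C5: `C[N:7]1[C:2](=[O:8])[C:3](=O)[CH:5]=[C:9]1C1CCC1>>C/[N:7]=[C:9](\C1CCC1)[CH:5]=[C:3]=O.[C-:2]#[O+:8]`. As drawn, from left to right, this step is a loss of carbon monoxide from a pyrrole-2,3-dione to an imidoylketene. The reactant is a five-membered ring of N7, C2, C3, C5 and C9. C2 bears O8 as a carbonyl oxygen, C3 bears another carbonyl oxygen, and C5 and C9 share the ring's carbon-carbon double bond. Two bonds break, N7-C2 and C2-C3, and they free C2 with O8 as carbon monoxide, drawn with a triple bond between C2 and O8, a negative formal charge on C2 and a positive one on O8. The ring opens into a chain, the other product. In that chain, N7-C9 rises to a double bond, C3-C5 rises to a double bond, and C5-C9 drops to a single bond. C3 now carries a double bond on each side, one to C5 and one to its oxygen.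

Every structure stays as optimised in the gas phase; a solvent model changes the energy alone; the level is B3LYP-D3(BJ)/def2-SVP throughout, and the kind of energy is electronic; each barrier stands above the reactant at its lowest located minimum. For this step a barrier of 47.2 kcal/mol in the gas phase stands beside one of 50.1 kcal/mol in a conductor-like polarizable continuum model of toluene: a change of +2.9 kcal/mol. Across the 245 steps counted in this class, the shifts centre on a median of +2.8 kcal/mol, with eight of ten inside +2.1 kcal/mol to +3.2 kcal/mol; this step, itself counted, lies within that span. If a further step of this class is in question, add 2.8 kcal/mol to the value in the gas phase, and the result estimates that step's barrier in the conductor-like model of toluene; the margin that goes with the estimate is 0.7 kcal/mol, the farthest that the span runs from its median; what the margin covers is the shift's spread among the counted steps, not a model's error. This step's barrier by the rule is 47.2 kcal/mol plus 2.8 kcal/mol, which is 50.0 kcal/mol; in the conductor-like model of toluene the calculation finds 50.1 kcal/mol, and that leaves 0.1 kcal/mol, inside the margin; had nothing been added, 2.9 kcal/mol would lie between the two.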